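In `CC/[N:6]=[C:8](\c1cccnc1)[N:2](C)[C:3](C)=O>>CC[N:6](/[C:8](c1cccnc1)=[N:2]/C)[C:3](C)=O` you have one bond to make, C3-N6, and one bond to break, C3-N2. The step drawn here, read from left to right, is a 1,3-shift of an acyl group between the two nitrogens of an amidine. What are you looking at on the left? C8 is the central carbon, and it has three partners: N6 through a double bond, N2 through a single bond, and a pyridine ring. That ring has six atoms, one of them a nitrogen, and it is joined to C8 through a ring carbon that stands one carbon away from the ring nitrogen. Which groups sit on the two nitrogens? N6 carries an ethyl group, whereas N2 carries a methyl group and C3. C3 is the carbon of an acetyl group: it bears a methyl group and a doubly bonded oxygen. In the reactant, then, N2 has three carbon neighbours and N6 has two. What does the right side show you? C3 passes from N2 to N6. N2-C8 rises to a double bond, and C8-N6 drops to a single bond. In the product N6 has three carbon neighbours: the carbon of its ethyl group, C3 and C8. N2 has two, its methyl carbon and C8. Neither structure carries a formal charge on any atom. Every barrier here is an electronic energy at B3LYP-D3(BJ)/def2-SVP; the structures are the gas-phase ones throughout, and a solvent model is laid on them in single-point calculations; the zero of every barrier is the reactant at its lowest located minimum. For this step the calculation gives a barrier of 30.2 kcal/mol in the gas phase and of 29.1 kcal/mol in a conductor-like polarizable continuum model of toluene, and the shift is -1.1 kcal/mol. Across the 86 steps counted in this class, the same change of medium shifts the barrier by -1.1 kcal/mol in the median, and by -2.0 kcal/mol to -0.4 kcal/mol in eight of ten; this step is one of the counted; it lies within that span. For a further step that belongs to this class, the barrier in the conductor-like model of toluene is estimated as the one in the gas phase less 1.1 kcal/mol; the margin on that is 0.9 kcal/mol, the farthest that the span runs from its median; such a margin leaves the continuum model's own error aside; the margin of this class is larger than half of its median shift (0.9 kcal/mol against 1.1 kcal/mol): in eight of ten counted steps the barrier shifts the same way, by -2.0 kcal/mol at one end and -0.4 kcal/mol at the other. Put to this step, the rule gives 30.2 kcal/mol less 1.1 kcal/mol, or 29.1 kcal/mol: to the tenth the barrier computed in the conductor-like model of toluene; the barrier in the gas phase, left as it is, lies 1.1 kcal/mol from the value computed in the conductor-like model of toluene.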